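Start with what the drawing of `[H]/N=C1/[N:9]([CH:6]=[O:1])[CH2:7]1` shows. N9 sits in a ring of three atoms, joined to the methylene carbon C7 and to a ring carbon that carries an exocyclic imine with its own N-H bond. Outside that ring, N9 bears a formyl group: C6, with one hydrogen, is doubly bonded to O1. The oxygen and the methylene carbon are therefore separated only by C6 and N9.

The product `[H]/N=C1/[N:9]=[CH:6][O:1][CH2:7]1` is a ring of five atoms. To get there, C7-O1 forms and C7-N9 breaks. In the same step C6-N9 rises to a double bond and C6-O1 drops to a single bond. The imine carbon and its substituent are drawn alike on both sides of the arrow. At the saddle point the reacting atoms O1, C6, N9 and C7 make up a ring of four atoms, with C7 passing from nitrogen to oxygen.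

What has to be known next? How high is the barrier for this shift of C7, and how much does the answer depend on the level that is asked? Does the reaction energy depend on it as well? Before any number a convention is needed: barriers are counted from the minimum at the reactant end of the path; unless something else is named they are given in electronic energy, in the gas phase, at B3LYP-D3(BJ)/def2-SVP. The saddle point and the minima on both sides were optimised at that level, and every other level is a single point on those structures.

For the height of the climb, keeping the structures of the saddle point and of the minima on both sides as B3LYP-D3(BJ)/def2-SVP gave them, the barrier in electronic energy above the minimum at the reactant end of the path in the gas phase is 38.4 kcal/mol at B3LYP-D3(BJ)/def2-SVP, 39.3 kcal/mol at B3LYP/def2-SVP, 46.5 kcal/mol at M06-2X/def2-TZVP and 41.9 kcal/mol at ωB97M-V/def2-TZVP.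

What of the energy between the two ends? At the geometry's own level the step comes with a reaction energy of -24.1 kcal/mol in electronic energy between the minima at the two ends of the path at B3LYP-D3(BJ)/def2-SVP in the gas phase. Leaving out the dispersion term, the result is a reaction energy of -23.5 kcal/mol in electronic energy between the minima at the two ends of the path at B3LYP/def2-SVP//B3LYP-D3(BJ)/def2-SVP in the gas phase. The next level in line yields a reaction energy of -25.2 kcal/mol in electronic energy between the minima at the two ends of the path at M06-2X/def2-TZVP//B3LYP-D3(BJ)/def2-SVP in the gas phase. The remaining one returns a reaction energy of -27.1 kcal/mol in electronic energy between the minima at the two ends of the path at ωB97M-V/def2-TZVP//B3LYP-D3(BJ)/def2-SVP in the gas phase.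

Now the barriers can be set against the geometry's own level, one level at a time and in the same order. To begin, going from B3LYP-D3(BJ)/def2-SVP to B3LYP/def2-SVP//B3LYP-D3(BJ)/def2-SVP, in electronic energy in the gas phase, moves the barrier, counted from the minimum at the reactant end of the path, by 0.9 kcal/mol, which counts as about the same. Next, going from B3LYP-D3(BJ)/def2-SVP to M06-2X/def2-TZVP//B3LYP-D3(BJ)/def2-SVP, in electronic energy in the gas phase, raises the barrier, counted from the minimum at the reactant end of the path, by 8.1 kcal/mol. Finally, going from B3LYP-D3(BJ)/def2-SVP to ωB97M-V/def2-TZVP//B3LYP-D3(BJ)/def2-SVP, in electronic energy in the gas phase, raises the barrier, counted from the minimum at the reactant end of the path, by 3.5 kcal/mol.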